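`COC(OC)[CH2:2][CH2:6][Se@:5](C)=[O:3]`

Notes to self, reading the drawing. C2 is a methylene carbon that carries the dimethyl acetal carbon and is joined to C6, a second methylene carbon. C6 is bonded to Se5, which also bears a methyl group and the oxygen O3, drawn double to it, and selenium is drawn with a defined configuration. The step as drawn: `COC(OC)[CH2:2][CH2:6][Se@:5](C)=[O:3]>>COC(OC)[CH:2]=[CH2:6].C[Se:5][OH:3]`. The step drawn here, read from left to right, is a selenoxide syn elimination.

The left side is one molecule, `COC([CH2:2][CH2:6][Se@:5](C)=[O:3])OC`, a three-carbon chain with the two methoxy groups at one end and the selenium at the other. The right side is two molecules. One is `[CH2:6]=[CH:2]C(OC)OC`, where C6 is now the methylene end of an alkene and C2 bears one hydrogen and the acetal carbon. The other is `C[Se]O`, a selenium atom with a methyl group and a hydroxyl group, and no configuration drawn.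

One bond is new on the product side: H2-O3, with O3 as the hydroxyl oxygen. Two bonds are gone: H2-C2 and C6-Se5. H2 passes from C2 to O3. C2-C6 rises to a double bond. The selenium-oxygen bond is drawn double on the left and single on the right.

One set of geometries, optimised at B3LYP-D3(BJ)/def2-SVP, serves both levels; reaction energies are differences between the separate, relaxed molecules of the two sides; all energies are electronic energies in the gas phase. For this step the calculation gives a reaction energy of 3.0 kcal/mol at M06-2X/def2-TZVP and of 3.9 kcal/mol at ωB97M-V/def2-TZVP; the shift is +0.9 kcal/mol. Among the 99 steps counted for this class, shifts run from +0.6 kcal/mol to +1.4 kcal/mol in eight cases of ten, with a median of +1.0 kcal/mol; this step, one of those counted, lies inside that span. As to a further step of the class, the class's rule gives its reaction energy at ωB97M-V/def2-TZVP as the one at M06-2X/def2-TZVP plus 1.0 kcal/mol, usually to within 0.4 kcal/mol, as far as that span reaches from the median; what the margin covers is the shift's spread among the counted steps, not the error of either level. For this step the rule yields 3.0 kcal/mol plus 1.0 kcal/mol, that is 4.0 kcal/mol; the calculation at ωB97M-V/def2-TZVP has 3.9 kcal/mol; the difference, 0.1 kcal/mol, is inside the margin.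

How often such an estimate holds was counted on some computed cases of the class; for further cases it may hold less often.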